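`C[CH2:1][C@@H:4](C)[O:6][CH3:8]`

Three bonds carry this step: C8-H8 breaks, C1-H8 forms, and C1-C4 breaks. The starting ether is `C[CH2:1][C@@H:4](C)[O:6][CH3:8]`. C4 holds the ethyl group through C1, a methyl group, and O6, and O6 holds the methyl carbon C8. A hydrogen, H8, leaves C8 and ends up on C1, while C1 lets go of C4. What comes off is ethane, `C[CH3:1]`. What stays is `C[CH:4]=[O+:6][CH2-:8]`, drawn with a positive formal charge on O6 and a negative one on C8, and in the drawing C4-O6 rises to a double bond. A neutral, closed-shell ether is turned into an alkane and a fragment with separated formal charges.

For somebody who reads such a result in a paper, the practical questions are these. How high is the barrier for this fragmentation? How far does that number depend on the level chosen for the energy, when the structures stay the same? The saddle point and the two minima next to it were optimised at B3LYP-D3(BJ)/def2-SVP, and the other levels are energies taken on those same structures. As to the bookkeeping, barriers are counted from the minimum at the reactant end of the path; unless something else is named they are given in electronic energy, in the gas phase, at B3LYP-D3(BJ)/def2-SVP.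

The shifts come before the barriers. Taking the same method without its added correction term, in electronic energy in the gas phase, the change from B3LYP-D3(BJ)/def2-SVP to B3LYP/def2-SVP//B3LYP-D3(BJ)/def2-SVP moves the barrier, counted from the minimum at the reactant end of the path, by 0.2 kcal/mol, which counts as about the same. Next in line, in electronic energy in the gas phase, the change from B3LYP-D3(BJ)/def2-SVP to M06-2X/def2-TZVP//B3LYP-D3(BJ)/def2-SVP raises the barrier, counted from the minimum at the reactant end of the path, by 7.6 kcal/mol. For the remaining level, in electronic energy in the gas phase, the change from B3LYP-D3(BJ)/def2-SVP to ωB97M-V/def2-TZVP//B3LYP-D3(BJ)/def2-SVP raises the barrier, counted from the minimum at the reactant end of the path, by 7.8 kcal/mol.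

Now the barriers themselves, in that order of levels: with the saddle point and the minima on both sides kept as optimised at B3LYP-D3(BJ)/def2-SVP, the barrier in electronic energy above the minimum at the reactant end of the path in the gas phase comes to 89.5 kcal/mol at B3LYP-D3(BJ)/def2-SVP, 89.4 kcal/mol at B3LYP/def2-SVP, 97.2 kcal/mol at M06-2X/def2-TZVP and 97.4 kcal/mol at ωB97M-V/def2-TZVP.

What about the energy of the products against the ether? The optimisation's own level yields a reaction energy in electronic energy between the minima at the two ends of the path at B3LYP-D3(BJ)/def2-SVP in the gas phase that comes to 68.5 kcal/mol. The single points then give a reaction energy in electronic energy between the minima at the two ends of the path at B3LYP/def2-SVP//B3LYP-D3(BJ)/def2-SVP in the gas phase that comes to 66.5 kcal/mol. After that comes a reaction energy in electronic energy between the minima at the two ends of the path at M06-2X/def2-TZVP//B3LYP-D3(BJ)/def2-SVP in the gas phase that comes to 76.3 kcal/mol. The list closes with a reaction energy in electronic energy between the minima at the two ends of the path at ωB97M-V/def2-TZVP//B3LYP-D3(BJ)/def2-SVP in the gas phase that comes to 77.8 kcal/mol.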